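`O=c1o[cH:3][cH:8][cH:6][c:2]1C(F)(F)F.[CH:7]#[CH:1]>>O=C1O[C@H:3]2[CH:8]=[CH:6][C@:2]1(C(F)(F)F)[CH:7]=[CH:1]2`

`O=c1o[cH:3][cH:8][cH:6][c:2]1C(F)(F)F.COB(OC)[C:1]#[CH:7]>>COB(OC)[C:1]1=[CH:7][C@:2]2(C(F)(F)F)C(=O)O[C@H:3]1[CH:8]=[CH:6]2`

Taken from left to right as drawn, each of the two reactions is a Diels-Alder reaction of a 2-pyrone with an alkyne.

Same in both, the hydrogen member and the dimethoxyboryl member alike: the left-hand side holds the pyrone with the trifluoromethyl group on C2, plus an alkyne with its triple bond between C1 and C7. Around the pyrone ring, C2 stands next to the carbonyl carbon and C3 next to the ring oxygen, with C6 and C8 between them, in the row C2, C6, C8, C3. The right-hand side of each reaction is one molecule, a bicycle with C2 and C3 as bridgeheads. Three two-atom bridges join them: the carbonyl carbon with the ring oxygen, C6 with C8, and C7 with C1. New on the right are two bonds, C2-C7 and C3-C1. No bond is gone outright. With the pyrone drawn in alternating double bonds, C2-C6 and C8-C3 are double on the left and single on the right. C6-C8 is single on the left and double on the right. C7-C1 is triple on the left and double on the right.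

Now the one changed group. It stands on C1: a hydrogen in the hydrogen member, a dimethoxyboryl group, joined through boron, in the dimethoxyboryl member. C1 is itself an atom whose bonds change, so the group sits directly on a reacting atom. On the right-hand side it stands on the same atom, now bonded to C3 and double-bonded to C7.

The four numbers rest on the structures optimised at B3LYP-D3(BJ)/def2-SVP; two reaction energies within 1.0 kcal/mol of each other are too close to call; otherwise the more negative one is named as the lower; the four reaction energies are electronic energies, computed for the gas phase; either member's reaction energy is a difference between the separate, relaxed molecules of the two sides: right-hand side less left-hand side.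

The reaction energies at B3LYP-D3(BJ)/def2-SVP are -38.8 kcal/mol (the hydrogen member) and -34.7 kcal/mol (the dimethoxyboryl member): the hydrogen member is lower in reaction energy by 4.1 kcal/mol.

At B3LYP-D3(BJ)/def2-TZVP the hydrogen member shows a reaction energy of -31.8 kcal/mol, the dimethoxyboryl member one of -27.3 kcal/mol: the hydrogen member is lower in reaction energy by 4.5 kcal/mol.

The dimethoxyboryl member's reaction energy less the hydrogen member's equals the energy of an exchange on paper, in which the dimethoxyboryl member's reaction runs forwards and the hydrogen member's backwards.

The hydrogen member's reaction energy shifts by +7.0 kcal/mol between B3LYP-D3(BJ)/def2-SVP and B3LYP-D3(BJ)/def2-TZVP; the dimethoxyboryl member's shifts by +7.4 kcal/mol; the difference between the two changes by 0.4 kcal/mol, from +4.1 kcal/mol to +4.5 kcal/mol.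

For 550 counted pairs from 320 reactions of the class, a reaction energy shifts by 7.0 kcal/mol in the median, a difference by 0.6 kcal/mol (sizes only); eight in ten differences change by 1.0 kcal/mol at most; ranking is possible at B3LYP-D3(BJ)/def2-SVP for 430 pairs: at B3LYP-D3(BJ)/def2-TZVP the ranking comes out the same in 391, opposite in none, too close to call in 39; this pair is one of the pairs counted for the class.

Looking ahead to the next pair of this class, the difference at B3LYP-D3(BJ)/def2-SVP serves as the estimate at B3LYP-D3(BJ)/def2-TZVP, to within 1.0 kcal/mol eight times out of ten; in 391 of the 430 ranked pairs the lower member stays the same; single reaction energies are shifted at least twice as much, 7.0 kcal/mol against 0.6 kcal/mol in the median; the counts compare one setting with the other and give no verdict on either level.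

Held against that rule, this pair's difference changes by 0.4 kcal/mol, within the rule's 1.0 kcal/mol; and the hydrogen member keeps the lower reaction energy from B3LYP-D3(BJ)/def2-SVP to B3LYP-D3(BJ)/def2-TZVP.

How often such an estimate holds was counted on some computed cases of the class; for further cases it may hold less often.

On the same geometries the more reliable ωB97M-V/def2-TZVP gives reaction energies of -40.6 kcal/mol for the hydrogen member and -36.5 kcal/mol for the dimethoxyboryl member.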